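What do you see on the reacting atoms when you read this step as drawn? Here it is: `C[CH:8]=[CH2:1].N/C(O)=C\[CH:7]=O>>C[CH:8]([C:7](=O)/C=C(\N)O)[CH3:1]`. One alkene carbon carries a methyl group, and the carbon of the partner carries a doubly bonded oxygen and a hydrogen. The bonds that change in this step: a carbon-carbon bond forms, a carbon-hydrogen bond forms, a carbon-hydrogen bond breaks and a carbon-carbon double bond becomes a single bond; the members of its class, steps that start from two molecules, drawn from a public data set and recomputed here, share this pattern. For the class it counts which bonds change and which of them share an atom, nothing else in the molecules; no member has more than 10 non-hydrogen atoms. Which molecule is which? The alkene is propene: C8 bears the methyl group and one hydrogen, and C1 is the methylene end. The partner is an aldehyde: C7 bears the doubly bonded oxygen and H7, and its remaining neighbour is one carbon of a carbon-carbon double bond. The other carbon of that double bond carries an amino group and a hydroxy group. Where does H7 go? It moves from C7 to C1: C7-H7 breaks and C1-H7 forms. C8-C7 forms as the new carbon-carbon bond, and C8-C1 drops to a single bond. At the saddle point you have C1, C8, C7 and H7 in a ring of four atoms. And the product? It is a ketone: C7 now bears C8, and C1 has become a second methyl group on C8, with the former H7 as its new hydrogen. Electronic energies in the gas phase, barriers from the separated molecules; both levels on geometries from B3LYP-D3(BJ)/def2-SVP. This step's barrier is 67.9 kcal/mol at B3LYP-D3(BJ)/def2-SVP and 67.6 kcal/mol at ωB97M-V/def2-TZVP: it moves by -0.3 kcal/mol. In its class, 86 steps computed alike, the same change comes to +3.6 kcal/mol in the median and to between +1.1 kcal/mol and +5.8 kcal/mol in eight of ten: this step lies under the lower end of that span. The rule to carry over to a next step of this class computed alike: barrier at B3LYP-D3(BJ)/def2-SVP plus the class's median gives the barrier at ωB97M-V/def2-TZVP, within 2.5 kcal/mol for eight of ten or more of the steps counted. Left as it stands, this step's 67.9 kcal/mol at B3LYP-D3(BJ)/def2-SVP lies 0.3 kcal/mol from its barrier at ωB97M-V/def2-TZVP; with the median added the sum reads 71.5 kcal/mol and misses by 3.9 kcal/mol: outside the allowance; on this step the median added makes the miss larger, not smaller. This step is itself among the 86 steps counted.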